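The fluoro member: `F[C:1]1=[CH:9][CH2:3][CH:10]=[CH:6][CH2:5]1>>F[c:1]1[cH:9][cH:3][cH:10][cH:6][cH:5]1.[H][H]`. The 3-chlorophenyl member: `Clc1cccc([C:1]2=[CH:9][CH2:3][CH:10]=[CH:6][CH2:5]2)c1>>Clc1cccc(-[c:1]2[cH:9][cH:3][cH:10][cH:6][cH:5]2)c1.[H][H]`. The two reactions drawn here belong to one class: read from left to right, each is a loss of dihydrogen from a cyclohexa-1,4-diene to an arene.

Single change between the two: the group on C1, a fluorine atom in the fluoro member and a 3-chlorophenyl ring in the 3-chlorophenyl member. The six ring atoms carry identical labels in both reactions, so one description covers them. Each reactant is a six-membered carbon ring with double bonds at C9-C1 and C6-C10 and two methylene carbons, C3 and C5, facing each other across the ring. C3 sits between C9 and C10; C5 sits between C1 and C6. C3 carries H3 and C5 carries H5, the two hydrogens that leave. C5-H5 breaks, H3-C3 breaks, and H3-H5 forms. C1 itself is no end of a bond that forms or breaks: it is next to C5 and two bonds from C3 by way of C9. In the 3-chlorophenyl member the chlorine stands further off, on the attached ring, meta to the carbon bonded to C1. Both reactions release dihydrogen made from H3 and H5, and the six-membered ring comes out as a benzene ring. The fluoro member gives fluorobenzene; the 3-chlorophenyl member gives a biaryl, a benzene ring joined at C1 to the 3-chlorophenyl group.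

The energies in both media rest on the geometries optimised in the gas phase; the two barriers have one kind of zero: the reactant at its lowest located minimum; the kind of energy and the level stay the same throughout: electronic energy, at B3LYP-D3(BJ)/def2-SVP; two barriers that lie 1.0 kcal/mol or less apart count as too close to call. In the gas phase one finds a barrier of 50.2 kcal/mol for the fluoro member and of 46.3 kcal/mol for the 3-chlorophenyl member: the two lie 3.9 kcal/mol apart, and the 3-chlorophenyl member has the lower barrier. In a conductor-like polarizable continuum model of acetonitrile the calculation gives 50.0 kcal/mol for the fluoro member and 46.0 kcal/mol for the 3-chlorophenyl member; the 3-chlorophenyl member's is the lower by 4.0 kcal/mol. The barriers move by -0.2 kcal/mol for the fluoro member and by -0.3 kcal/mol for the 3-chlorophenyl member between the gas phase and the conductor-like model of acetonitrile: the gap (the 3-chlorophenyl member's barrier less the fluoro member's) goes from -3.9 kcal/mol to -4.0 kcal/mol and so moves by 0.1 kcal/mol. Over 107 counted pairs, made of 71 reactions of this class, a gap moves by 0.1 kcal/mol in the median where a barrier moves by 0.3 kcal/mol (sizes alone), and by 0.2 kcal/mol or less in eight pairs of ten; among the 45 pairs with a called gap in the gas phase the order is the same in the conductor-like model of acetonitrile for 44, the other way round for none and too close to call for 1; this pair is among those counted. When a further pair of the class is taken up, the gap in the gas phase carries over to the conductor-like model of acetonitrile as it is, within 0.2 kcal/mol in eight cases of ten; a single barrier is another matter: its median move, 0.3 kcal/mol, is at least twice the gap's, 0.1 kcal/mol; what is counted is how the change of medium carries through a pair, not the error of the continuum model. The gap of this pair moves by 0.1 kcal/mol, which lies within the 0.2 kcal/mol of eight in ten; the 3-chlorophenyl member has the lower barrier in the gas phase and in the conductor-like model of acetonitrile alike: the order holds.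

How often such an estimate holds was counted on some computed cases of the class; for further cases it may hold less often.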